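`[CH2:5]=[CH:6][CH:2]=[CH2:3].FC[CH:1]=[O:8]>>FC[C@@H:1]1[CH2:5][CH:6]=[CH:2][CH2:3][O:8]1`

`CC/[CH:5]=[CH:6]/[CH:2]=[CH2:3].FC[CH:1]=[O:8]>>CC[C@@H:5]1[CH:6]=[CH:2][CH2:3][O:8][C@H:1]1CF`

Taken from left to right as drawn, each of the two reactions is a hetero-Diels-Alder reaction of a diene with a heterodienophile.

Same in both reactions: the heterodienophile, with C1 doubly bonded to O8 and a fluoromethyl group on C1, and the four-carbon chain of the diene, C5, C6, C2, C3, drawn with double bonds at C5-C6 and C2-C3. Each left-hand side is two separate molecules, a diene and that heterodienophile. Each right-hand side is one molecule containing a ring of six atoms: C1, C5, C6, C2, C3, O8. Bond changes, the same for both members: C5-C1 forms and C3-O8 forms, two bonds absent on the left. C1-O8 drops to a single bond, and so do C5-C6 and C2-C3. C6-C2 rises to a double bond, the one carbon-carbon double bond of the ring. Now the changed group. The hydrogen member has two hydrogens on C5; in the ethyl member an ethyl group stands in place of one of them. That position is on an atom whose bonds change. On the left it is at the end of the diene, on C5, doubly bonded to C6. On the right it is on ring carbon C5, bonded to C6 and C1, next to the carbon that bears the fluoromethyl group.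

What is compared throughout is the electronic reaction energy in the gas phase; at neither level is a structure relaxed again: reactants and products stand as optimised at B3LYP-D3(BJ)/def2-SVP; both reaction energies are defined alike: the difference between the separate, relaxed molecules of the two sides, with the left-hand side subtracted; two reaction energies within 1.0 kcal/mol of each other are too close to call; otherwise the more negative one is named as the lower.

At B3LYP-D3(BJ)/def2-SVP the hydrogen member shows a reaction energy of -30.0 kcal/mol, the ethyl member one of -27.4 kcal/mol; the hydrogen member's reaction energy is the lower of the two, by 2.6 kcal/mol.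

At ωB97M-V/def2-TZVP, -29.8 kcal/mol is computed as the reaction energy of the hydrogen member, -26.8 kcal/mol as that of the ethyl member; the difference comes to 3.0 kcal/mol, and the lower value belongs to the hydrogen member.

The difference, the ethyl member's reaction energy less the hydrogen member's, is what a formal exchange would cost or give: the ethyl member's reaction forwards together with the hydrogen member's backwards.

Putting ωB97M-V/def2-TZVP in place of B3LYP-D3(BJ)/def2-SVP shifts the hydrogen member's reaction energy by +0.2 kcal/mol and the ethyl member's by +0.6 kcal/mol: the difference goes from +2.6 kcal/mol to +3.0 kcal/mol, a change of 0.4 kcal/mol.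

From 1,358 reactions of this class 1,499 pairs were formed and counted: one reaction energy shifts by 1.3 kcal/mol and a pair's difference by 0.5 kcal/mol (median sizes); in eight pairs out of ten the difference changes by 1.3 kcal/mol at most; a lower member can be named at B3LYP-D3(BJ)/def2-SVP in 1,075 pairs: at ωB97M-V/def2-TZVP the same member is lower in 960, the other in 2, and the call is too close in 113; this pair was itself counted for the class.

For one more pair from the class, estimate the difference at ωB97M-V/def2-TZVP by the one at B3LYP-D3(BJ)/def2-SVP; eight times out of ten the two lie within 1.3 kcal/mol; the ranking is kept in 960 of 1,075 ranked pairs; a difference changes by 0.5 kcal/mol in the median, a reaction energy on its own shifts by 1.3 kcal/mol: at least twice as much; agreement between the two settings is counted; the accuracy of either level is a separate matter.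

For this pair the rule is off by 0.4 kcal/mol, a miss within the 1.3 kcal/mol that covers eight pairs in ten; and the hydrogen member keeps the lower reaction energy from B3LYP-D3(BJ)/def2-SVP to ωB97M-V/def2-TZVP.

How often such an estimate holds was counted on some computed cases of the class; for further cases it may hold less often.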